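Start with the groups around the reacting atoms in `C[C:7](C)=[O+:4][C-:2](C)O.[CH4:8]>>C[CH:7](C)[O:4][C:2](C)(O)[CH3:8]`. C2 carries the formal negative charge, a hydroxyl group and a methyl group, and it is bonded to O4, which carries the formal positive charge. O4 is double-bonded to C7, and C7 bears two methyl groups. The other partner is plain methane, with C8 as its carbon and H8 as one of its four hydrogens.

Reading across the arrow, methane is taken apart in this one step: C8-H8 breaks, the new bond C2-C8 forms at the carbon with the hydroxyl group, and the new bond C7-H8 forms at the carbon with the two methyl groups. In the product, O4 links C7 to C2, the formal charges are gone, and C2 bears the hydroxyl group and two methyl groups, one of them built on C8.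

The saddle point and the minima on both sides were optimised at B3LYP-D3(BJ)/def2-SVP in the gas phase, and every other level here is a single point on those geometries. What does it cost to reach that saddle point, and how far does the number differ from level to level?

What follows is electronic energy at B3LYP-D3(BJ)/def2-SVP in the gas phase wherever nothing else is named, with each barrier counted from the separated molecules. Methane and its partner face a barrier in electronic energy above the separated molecules at B3LYP-D3(BJ)/def2-SVP in the gas phase that comes to 14.4 kcal/mol. Staying with the same basis set, the next single point delivers a barrier in electronic energy above the separated molecules at B3LYP/def2-SVP//B3LYP-D3(BJ)/def2-SVP in the gas phase that comes to 19.5 kcal/mol. A change of both functional and basis set brings a barrier in electronic energy above the separated molecules at ωB97M-V/def2-TZVP//B3LYP-D3(BJ)/def2-SVP in the gas phase that comes to 15.6 kcal/mol.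

How far does each single point stand from the geometry's own level? Going from B3LYP-D3(BJ)/def2-SVP to B3LYP/def2-SVP//B3LYP-D3(BJ)/def2-SVP, in electronic energy in the gas phase, raises the barrier, counted from the separated molecules, by 5.1 kcal/mol. For the remaining single point, going from B3LYP-D3(BJ)/def2-SVP to ωB97M-V/def2-TZVP//B3LYP-D3(BJ)/def2-SVP, in electronic energy in the gas phase, raises the barrier, counted from the separated molecules, by 1.1 kcal/mol.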